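Let us read the groups off the board in `CC(C)(C(F)(F)F)[C:4]#[CH:7].C1CO[BH:8]O1>>CC(C)(C(F)(F)F)/[CH:4]=[CH:7]/[B:8]1OCCO1`. C4 carries a quaternary carbon with two methyl groups and a trifluoromethyl group on it, and C7 carries one hydrogen. B8 carries H8 and sits between two ring oxygens. The ring of the borane holds five atoms: boron, two oxygens and two carbons. As drawn, from left to right, this step is a hydroboration of an alkyne by a free monomeric borane, boron and hydrogen adding to one side over four centres. C7-B8 forms, C4-H8 forms and B8-H8 breaks.

What would we say from the structures alone? The forecaster reasoned that the two ring oxygens would feed lone-pair density into the empty orbital on boron and make the contact with C7 harder. It thought the trifluoromethyl group would draw density from the triple bond and weaken the alkyne as a partner for boron. The forecaster judged the height of the barrier from these two effects. It reasoned that B8-H8 and C4-H8 would change together, since the single migrating hydrogen would couple them. The transition state was expected around the middle of the path. The forecaster argued that C7-B8 would run ahead, with H8 swinging across once that contact had developed. The forecaster concluded that the path would run in two stages through one saddle.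

We walk the path now. Unless something else is named, an energy here is an electronic energy at B3LYP-D3(BJ)/def2-SVP in the gas phase, and a barrier is counted from the complex of the two partners. The bond orders are of Wiberg's kind, in the IAO basis and the charges are IAO charges. We put a finger on C7-B8, C4-H8 and B8-H8, and at 2% of the stretch of the path in which the bonds change the electronic energy at B3LYP-D3(BJ)/def2-SVP in the gas phase is 20.2 kcal/mol above the complex of the two partners, with C7-B8 at 2.38 Å (bond order 0.13), C4-H8 at 2.32 Å (0.00), B8-H8 at 1.20 Å (0.92).

Where does the transition state lie? The transition state comes at 40% of the stretch of the path in which the bonds change. The blind forecast that the transition state would be central does not hold: judged by how far the bond changes have come at the transition state, 34% on average (under 40% early, over 60% late), the transition state is early; the per cent of the stretch says where it lies on the way, which is another measure.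

How high is that saddle? The climb comes out as a barrier of 37.5 kcal/mol in electronic energy above the complex of the two partners at ωB97M-V/def2-TZVP//B3LYP-D3(BJ)/def2-SVP in the gas phase, and the path's own profile gives a barrier of 37.9 kcal/mol in electronic energy above the complex of the two partners at B3LYP-D3(BJ)/def2-SVP in the gas phase. The blind forecast of 24.0 kcal/mol for the barrier in electronic energy above the complex of the two partners at B3LYP-D3(BJ)/def2-SVP in the gas phase came out 13.9 kcal/mol too low.

Which of the two new bonds has come further at the saddle, C7-B8 or C4-H8? At the transition state, C4-H8 is less advanced than C7-B8.

And how do the two bonds of the migrating hydrogen, B8-H8 and C4-H8, run along the path? B8-H8 is half changed at 47% of the stretch of the path in which the bonds change, and C4-H8 is half changed at 51% of that stretch. The blind forecast that the two bonds would change together along the path is left without a verdict here.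

On the shape of the whole profile, the forecast that the path would run in two stages does not hold: the path runs in one stage.

Now we look at where H8 stands between B8 and C4, with C7-B8 beside it: at 76% of the stretch of the path in which the bonds change the electronic energy at B3LYP-D3(BJ)/def2-SVP in the gas phase is 2.1 kcal/mol above the complex of the two partners, with C7-B8 at 1.53 Å (bond order 0.92), C4-H8 at 1.12 Å (0.82), B8-H8 at 1.74 Å (0.10). At 76% of that stretch the path is not yet at its end: the energy there lies 49.1 kcal/mol above the minimum at the product end of the path. The calculation finds a -47.0 kcal/mol reaction energy in electronic energy between the minima at the two ends of the path at B3LYP-D3(BJ)/def2-SVP in the gas phase.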